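I start with the ring in which the bonds change. To find its atoms, I write the reaction down: `COc1ccc([N:1]=[N+:2]=[N-:4])cc1.OC[C:5]#[CH:7]>>COc1ccc(-[n:1]2[n:2][n:4][c:5](CO)[cH:7]2)cc1`. I read the left side. N1 sits on the benzene ring, opposite the methoxy group. N1, N2 and N4 make a chain, and N4 is its free end. N2 carries the formal plus charge and N4 the formal minus charge. In the other molecule, C7 is the end carbon and carries one hydrogen. C5 carries the hydroxymethyl group. C7-C5 is drawn triple. Now the right side. N1 is bonded to C7, and N4 is bonded to C5. So two bonds form: N1-C7 and N4-C5. At the saddle point the reacting atoms N1, N2, N4, C5 and C7 form a ring of five atoms. N1-N2, N2-N4 and C7-C5 also lie in that ring.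

As drawn, from left to right, this step is a 1,3-dipolar cycloaddition of an azide to an alkyne.

I fix the geometry next. The saddle point and the minima on both sides were optimised at B3LYP-D3(BJ)/def2-SVP. Three questions are open. How high is this saddle point? What is the reaction energy? How far do these numbers differ from level to level? I begin at the geometry's own level. Unless the sentence names something else, read every energy as electronic energy at B3LYP-D3(BJ)/def2-SVP in the gas phase and every barrier as measured from the separated molecules. The calculation gives an 11.8 kcal/mol barrier above the separated molecules, in electronic energy at B3LYP-D3(BJ)/def2-SVP in the gas phase. Between the two sides it finds a reaction energy of -74.1 kcal/mol between the separate, relaxed molecules of the two sides, in electronic energy at B3LYP-D3(BJ)/def2-SVP in the gas phase.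

Now I keep those structures and take another level, as a single point on them. For the saddle point, this single point yields an 18.1 kcal/mol barrier above the separated molecules, in electronic energy at M06-2X/6-311+G(d,p)//B3LYP-D3(BJ)/def2-SVP in the gas phase. For the two sides, I read a reaction energy of -73.5 kcal/mol between the separate, relaxed molecules of the two sides, in electronic energy at M06-2X/6-311+G(d,p)//B3LYP-D3(BJ)/def2-SVP in the gas phase. I set that barrier beside the first one. From B3LYP-D3(BJ)/def2-SVP to M06-2X/6-311+G(d,p)//B3LYP-D3(BJ)/def2-SVP the barrier, counted from the separated molecules, rises by 6.3 kcal/mol; both barriers are in electronic energy in the gas phase.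

One level remains, and it is again a single point on the same structures. The saddle point now comes out with an 18.3 kcal/mol barrier above the separated molecules, in electronic energy at ωB97M-V/def2-TZVP//B3LYP-D3(BJ)/def2-SVP in the gas phase. The two sides come out with a reaction energy of -74.4 kcal/mol between the separate, relaxed molecules of the two sides, in electronic energy at ωB97M-V/def2-TZVP//B3LYP-D3(BJ)/def2-SVP in the gas phase. Again I set the barrier beside the first one. From B3LYP-D3(BJ)/def2-SVP to ωB97M-V/def2-TZVP//B3LYP-D3(BJ)/def2-SVP the barrier, counted from the separated molecules, rises by 6.5 kcal/mol; both barriers are in electronic energy in the gas phase.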